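How far along its path does the saddle point of this step lie, and how does that stand among steps of its own kind?

Let us begin at the reactant end of the path, before any bond has started to change. There you have one molecule, `CC[Se@](=O)c1ccc(F)cc1`, and the whole reaction as drawn is `Fc1ccc([Se@:7]([CH2:1][CH3:5])=[O:2])cc1>>[CH2:5]=[CH2:1].Fc1ccc([Se:7][OH:2])cc1`.

As drawn, from left to right, this step is a selenoxide syn elimination.

Now read the reactant atom by atom. Selenium, labelled Se7, carries three groups. The oxygen O2 is drawn with a double bond to it. An ethyl group is attached through C1. The third group is a para-fluorophenyl group, with the fluorine atom para to selenium, and the drawing gives Se7 a defined configuration.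

Next, look along the ethyl group. C1 is a methylene carbon: it bears Se7, C5 and two hydrogens. C5 is the methyl carbon at the end of the group: it bears C1 and three hydrogens, and one of these, H5, is the named hydrogen. Neither carbon carries any substituent beyond these, so the reacting carbons bear only hydrogen, selenium and each other.

Turn then to the right-hand side of the reaction, where there are two molecules. One is ethene, `[CH2:5]=[CH2:1]`, made of C5 and C1 with two hydrogens on each. The other is `[OH:2][Se:7]c1ccc(F)cc1`, in which Se7 still holds the para-fluorophenyl group and is singly bonded to O2, and O2 now carries the former H5.

Comparing the two sides tells you which bonds change. H5 has moved from C5 to O2, so H5-O2 forms and H5-C5 breaks. C1 has parted from selenium, so C1-Se7 breaks. With those two bonds gone, C5-C1 rises to a double bond. All of this happens in the same step, and the para-fluorophenyl group stays on Se7 from one end of the path to the other.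

So one bond forms and two break, and these are the three bonds to watch along the path.

How far a bond has come means the share that it has made of its change in Wiberg bond order between the path's two ends; energies are electronic, at B3LYP-D3(BJ)/def2-SVP, in the gas phase, counted from the minimum at the reactant end of the path.

The step has a barrier of 19.1 kcal/mol and a reaction energy of -1.2 kcal/mol.

The saddle point in numbers: H5-O2 1.31 Å (bond order 0.39), H5-C5 1.32 Å (bond order 0.50) and C1-Se7 2.51 Å (bond order 0.44).

There the three forming and breaking bonds have come 48% of their way on the mean; in its class, 35 steps computed alike, the median is 46% and eight of ten lie between 44% and 48%: this step lies at the upper edge of that span, within a point of its end.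

Up to a reaction energy of -6.7 kcal/mol, their median, these steps make up the more downhill half, with saddle points at a median of 46%; the other half at 47%: within a point of each other: in this class the two halves do not part; this step is of the less downhill half.

Three classes computed alike, in the order of their median reaction energies, each with that median and with the median of how far the bonds have come at its saddle points: a 1,3-dipolar cycloaddition of a nitrile oxide to an alkene, 1,474 steps: -34.6 kcal/mol, 26%; this step's class, 35 steps: -6.7 kcal/mol, 46%; a Cope rearrangement, 509 steps: -2.0 kcal/mol, 49%.

In this step's class the bonds have come within 2 points of the class's median in eight of ten or more of the steps: so much to allow for on a next step of the class. B3LYP-D3(BJ)/def2-SVP puts this step's barrier too low: on the same geometries ωB97M-V/def2-TZVP gives 26.9 kcal/mol. At ωB97M-V/def2-TZVP the median reaction energy for the 1,3-dipolar cycloaddition of a nitrile oxide to an alkene would be about -45 kcal/mol in place of -34.6 kcal/mol.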